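`Brc1ccc([C:2]([CH:3]=[C:7]=[O:5])=[O:10])cc1.C[C:9]#[CH:6]`

Notes to self on this ketene step. C7 is the central ketene carbon, double-bonded to O5 and to C3. C3 carries one hydrogen and links to C2, the ketone carbon, which bears O10 and the bromophenyl ring. On the alkyne, C6 is the terminal carbon with its hydrogen, and C9 carries the methyl group.

The step as drawn: `Brc1ccc([C:2]([CH:3]=[C:7]=[O:5])=[O:10])cc1.C[C:9]#[CH:6]>>C[c:9]1[o:10][c:2](-c2ccc(Br)cc2)[cH:3][c:7](=[O:5])[cH:6]1`.

The step drawn here, read from left to right, is a [4+2] cycloaddition of an alpha-oxoketene with an alkyne to a 4H-pyran-4-one.

Two bonds form, O10-C9 and C7-C6. The drawn product has a six-membered ring. As drawn, O10-C2 drops to a single bond, C3-C7 drops to a single bond and C6-C9 drops from a triple to a double bond, while C2-C3 rises to a double bond.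

The forecaster reasoned that O10, C2, C3 and C7 would act as one four-atom unit. It thought that C7 would be the strongly electrophilic end of that unit. It also thought that O10 would be a poor bond-former toward carbon until charge had shifted. The forecaster expected C6 to be the more nucleophilic alkyne end, with the methyl group stabilising positive character developing on C9. C7-C6 should therefore form first, and O10-C9 should close later. The forecaster pictured a path in two stages, with the oxygen bond completed mostly beyond the saddle point. The forecaster argued that the alkyne would be a reluctant partner and that the reactive ketene should still hold the barrier down. It judged that the transition state would be central.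

Now the calculation. The charges are IAO charges and the bond orders are of Wiberg's kind, in the IAO basis. From here on, what follows is electronic energy at B3LYP-D3(BJ)/def2-SVP in the gas phase wherever nothing else is named, with each barrier counted from the complex of the two partners.

Look at O10-C9 and C7-C6: at 1% of the stretch of the path in which the bonds change the electronic energy at B3LYP-D3(BJ)/def2-SVP in the gas phase is 11.3 kcal/mol above the complex of the two partners, with O10-C9 at 2.55 Å (bond order 0.02), C7-C6 at 2.44 Å (0.09).

Where does the transition state lie? The transition state comes at 31% of the stretch of the path in which the bonds change. The blind forecast that the transition state would be central does not hold: judged by how far the bond changes have come, the transition state is early.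

How high is the saddle point? The climb comes out as a 17.5 kcal/mol barrier in electronic energy above the complex of the two partners at B3LYP-D3(BJ)/def2-SVP in the gas phase. Beside it stands a 23.5 kcal/mol barrier in electronic energy above the complex of the two partners at ωB97M-V/def2-TZVP//B3LYP-D3(BJ)/def2-SVP in the gas phase. On the height, the blind forecast of 23.0 kcal/mol for the barrier in electronic energy above the complex of the two partners at B3LYP-D3(BJ)/def2-SVP in the gas phase came out 5.5 kcal/mol too high.

Do the two new bonds change together or one after the other? The blind forecast that C7-C6 would change before O10-C9 along the path holds: along the path C7-C6 changes before O10-C9. In numbers, C7-C6 is half changed at 39% of the stretch of the path in which the bonds change, and O10-C9 is half changed at 64% of that stretch. As to the shape of the path, the blind forecast that the path would run in two stages does not hold: the path runs in one stage.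

Now O10-C9 and C7-C6 once more: at 100% of the stretch of the path in which the bonds change the electronic energy at B3LYP-D3(BJ)/def2-SVP in the gas phase is 40.2 kcal/mol below the complex of the two partners, with O10-C9 at 1.47 Å (bond order 0.98), C7-C6 at 1.49 Å (1.04).

The point at 100% of that stretch is not the path's end: its energy stands 17.8 kcal/mol above the minimum at the product end of the path. The calculation gives a reaction energy of -58.0 kcal/mol in electronic energy between the minima at the two ends of the path at B3LYP-D3(BJ)/def2-SVP in the gas phase.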